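What exactly happens to the atoms in this step, and what comes out of it?

Start with the drawing, `[CH:2]#[N+:7][CH2-:9].C[C:3](C)=[CH2:4]>>C[C:3]1(C)[CH:2]=[N:7][CH2:9][CH2:4]1`, and look at what sits on the reacting atoms: C2 bears one hydrogen, C9 and C4 two each, and C3 two methyl groups. As drawn, from left to right, this step is a 1,3-dipolar cycloaddition of a nitrile ylide to an alkene. On the left, the nitrile ylide `[CH:2]#[N+:7][CH2-:9]` is a chain of C2, N7 and C9, with a formal positive charge on N7 and a formal negative charge on C9; the alkene `[CH2:4]=[C:3](C)C` has its double bond between C3 and C4. On the right stands one neutral molecule, `C[C:3]1(C)[CH:2]=[N:7][CH2:9][CH2:4]1`, a five-membered ring with one nitrogen. Two bonds are new there: C2-C3 forms, and C9-C4 forms. C3-C4 drops to a single bond. The carbon-nitrogen triple bond of the ylide appears as a carbon-nitrogen double bond in the product, and both formal charges are gone.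

One set of geometries, optimised at B3LYP-D3(BJ)/def2-SVP, serves both levels; each reaction energy is taken between the separate, relaxed molecules of the two sides; all energies are electronic energies in the gas phase. This step's reaction energy is -67.8 kcal/mol at B3LYP-D3(BJ)/def2-SVP and -63.3 kcal/mol at B3LYP-D3(BJ)/def2-TZVP: a shift of +4.5 kcal/mol. Over 262 counted steps of this class, the median shift is +4.9 kcal/mol and eight of ten fall between +4.1 kcal/mol and +5.8 kcal/mol; this step is among those counted and lies inside that span. As to a further step of the class, add 4.9 kcal/mol to the value at B3LYP-D3(BJ)/def2-SVP, and the result estimates that step's reaction energy at B3LYP-D3(BJ)/def2-TZVP, usually to within 0.9 kcal/mol, as far as that span reaches from the median; that margin is on the change of level alone. This step by the rule: -67.8 kcal/mol plus 4.9 kcal/mol comes to -62.9 kcal/mol, where B3LYP-D3(BJ)/def2-TZVP gives -63.3 kcal/mol, a gap of 0.4 kcal/mol, inside the margin.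

How often such an estimate holds was counted on some computed cases of the class; for further cases it may hold less often.

B3LYP-D3(BJ)/def2-TZVP puts this step's reaction energy too high: on the same geometries ωB97M-V/def2-TZVP gives -74.3 kcal/mol.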